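`C/[N+:7]([CH2-:1])=[CH:9]\c1ccc([N+](=O)[O-])cc1.C[C:3]#[CH:4]`

Five atoms make up the ring in which the bonds change: C1, N7 and C9 from one reactant, C3 and C4 from the other. The reaction as drawn is `C/[N+:7]([CH2-:1])=[CH:9]\c1ccc([N+](=O)[O-])cc1.C[C:3]#[CH:4]>>C[N:7]1[CH2:1][C:3](C)=[CH:4][C@H:9]1c1ccc([N+](=O)[O-])cc1`. As drawn, from left to right, this step is a 1,3-dipolar cycloaddition of an azomethine ylide to an alkyne.

In the azomethine ylide `[CH2-:1]/[N+:7](C)=[CH:9]/c1ccc([N+](=O)[O-])cc1`, N7 carries a methyl group and a formal positive charge. It is double-bonded to C9, which bears a hydrogen and an aryl ring with a nitro group para to the point of attachment. C1 is a methylene end with a formal negative charge, joined to N7 by a single bond. The alkyne `[CH:4]#[C:3]C` has a triple bond between C3 and C4; C3 carries a methyl group and C4 a hydrogen. The product `C[C:3]1=[CH:4][C@@H:9](c2ccc([N+](=O)[O-])cc2)[N:7](C)[CH2:1]1` is drawn with N7, C1, C3, C4 and C9 in one ring. N7 and C3 keep their methyl groups, and C9 keeps the aryl ring and is drawn as a stereocentre.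

Two bonds form, C9-C4 and C1-C3. They join the end carbons of the ylide to the two alkyne carbons: C9 to the hydrogen-bearing C4, and C1 to the methyl-bearing C3. C9-N7 drops to a single bond, and C4-C3 is drawn as a double bond in the product, where N7 has three single bonds and stands with no formal charge.

What stands open is the path between these structures. Where along it does the transition state lie? The transition state is reached at 30% of the stretch of the path in which the bonds change.

For what comes next, bond orders are Wiberg bond orders in the IAO basis. Likewise, energies are given in electronic energy at B3LYP-D3(BJ)/def2-SVP in the gas phase and a barrier is counted from the complex of the two partners, unless something else is named. The atoms to look at in the ring are C9 and C4 on one side and C1 and C3 on the other: the point at 30% of the stretch of the path in which the bonds change has an electronic energy at B3LYP-D3(BJ)/def2-SVP in the gas phase of 7.2 kcal/mol above the complex of the two partners, with 2.44 Å for C9-C4 (bond order 0.22), 2.36 Å for C1-C3 (0.25).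

How high is the barrier? The climb comes out as a barrier that comes to 7.2 kcal/mol above the complex of the two partners, in electronic energy at B3LYP-D3(BJ)/def2-SVP in the gas phase. Beside it stands a barrier that comes to 7.5 kcal/mol above the complex of the two partners, in electronic energy at ωB97M-V/def2-TZVP//B3LYP-D3(BJ)/def2-SVP in the gas phase.

How far have the two forming bonds come at the transition state? Early or late is judged here by the bond orders: on average the two forming bonds have come 23% of their way at the transition state (early under 40%, late over 60%), which makes it early; the place on the way, in per cent of the stretch, is a second measure. The path runs in one stage.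

Then C9-C4 and C1-C3 are again the bonds to look at, in the same ring of atoms: the point at 96% of the stretch of the path in which the bonds change has an electronic energy at B3LYP-D3(BJ)/def2-SVP in the gas phase of 51.5 kcal/mol below the complex of the two partners, with 1.68 Å for C9-C4 (bond order 0.92), 1.55 Å for C1-C3 (0.97).

The path goes on beyond the point at 96% of that stretch: the energy there is still 19.9 kcal/mol above the minimum at the product end of the path. The step as a whole has a reaction energy that comes to -71.4 kcal/mol between the minima at the two ends of the path, in electronic energy at B3LYP-D3(BJ)/def2-SVP in the gas phase.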